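The forecaster saw the two drawn structures, the four bonds that change, and what was asked; it saw no energy, no optimised geometry and no charge. The reactant `C[CH2:7][C@@:4](C)(N)[CH2:6][O:5]O` carries on C4 a methyl group, an amino group, the ethyl group that begins at C7, and the methylene carbon C6, which bears the hydroperoxy group through O5. In the product `C[CH2:7][CH2:6][C@@:4](C)(N)[O:5]O` the two groups have changed places. C7 is now bonded to C6, and O5 is now bonded to C4. Read off the drawings, C4-C7 breaks and C6-O5 breaks, while C6-C7 forms and C4-O5 forms. The reacting atoms C4, C6, C7 and O5 make up a ring of four atoms at the transition state.

From this the forecaster reasoned that both groups would migrate across the link between C4 and C6 in a single motion, with all four changing bonds partial at once. It reasoned that such a four-centre arrangement should give poor orbital overlap. The forecaster argued that the migrating alkyl carbon would have no lone pair to support a bridging position, and that two strong single bonds would be weakened at once. The barrier was therefore expected to be very high. Some relief was expected from the amino and methyl groups on C4, which the forecaster thought could support positive character there as the ethyl group departs. The forecaster judged that the transition state should lie midway between the two ends. For the geometry it expected C4-C7 to be stretched well beyond a normal single bond and C4-O5 to be partly made to a like degree.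

The geometry comes before the energy. The optimised reactant has C4-C7 measuring 1.55 Å at the reactant end of the path, and the saddle point has C4-C7 measuring 2.28 Å at the transition state. The forecast of 2.15 Å for C4-C7 was 0.13 Å too short, which counts as a hit. The other bond at C4 is the new one to oxygen. The located saddle point shows C4-O5 measuring 2.44 Å, against C4-O5 measuring 1.46 Å at the product end of the path. On this distance, the blind forecast of 1.95 Å for C4-O5 at the transition state was 0.49 Å too short. The two bonds at C6 complete the ring, with C6-C7 measuring 2.05 Å and C6-O5 measuring 2.00 Å.

How far has each bond come at that point? For what follows, the charges are IAO charges and the bond orders are of Wiberg's kind, in the IAO basis, at B3LYP-D3(BJ)/def2-SVP. Of the two breaking bonds, C4-C7 stands at 75% of its change in bond order at the transition state, and C6-O5 stands at 68% of its change in bond order. Of the two forming bonds, C6-C7 stands at 44% of its change in bond order, whereas C4-O5 stands at 5% of its change in bond order. As to the sequence at C4, along the path C4-O5 lags behind C4-C7. The oxygen in transit bears a charge of -0.23 e on O5 at the reactant end of the path and a charge of -0.51 e on O5 at the transition state. Over the whole ring, the four forming and breaking bonds have made 48% of their change in bond order on average. Regarding the place of the saddle point, the blind forecast that the transition state would be central holds: the transition state is central.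

There remains the height of the climb. Throughout, energies are given in electronic energy at ωB97M-V/def2-TZVP//B3LYP-D3(BJ)/def2-SVP in the gas phase, unless something else is named, and a barrier is counted from the minimum at the reactant end of the path. Between the two minima the calculation gives a -7.6 kcal/mol reaction energy in electronic energy between the minima at the two ends of the path at ωB97M-V/def2-TZVP//B3LYP-D3(BJ)/def2-SVP in the gas phase. For the exchange of the two groups it finds a barrier in electronic energy above the minimum at the reactant end of the path at ωB97M-V/def2-TZVP//B3LYP-D3(BJ)/def2-SVP in the gas phase that comes to 82.3 kcal/mol. The blind forecast of 58.0 kcal/mol for the barrier in electronic energy above the minimum at the reactant end of the path at ωB97M-V/def2-TZVP//B3LYP-D3(BJ)/def2-SVP in the gas phase was 24.3 kcal/mol too low.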